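`CC(=O)[C:7]#[N+:6][N-:4]C.C[C:1](C)=[N:9]CC#N`

A ring of five atoms, C7, N6, N4, C1 and N9, is where the bonds change in `CC(=O)[C:7]#[N+:6][N-:4]C.C[C:1](C)=[N:9]CC#N>>CC(=O)[C:7]1=[N:6][N:4](C)[C:1](C)(C)[N:9]1CC#N`. The step drawn here, read from left to right, is a 1,3-dipolar cycloaddition of a nitrile imine to an imine. In `C[N-:4][N+:6]#[C:7]C(C)=O`, the chain of C7, N6 and N4 carries a formal positive charge on N6 and a formal negative charge on N4; C7 bears the acetyl group and N4 a methyl group. In the partner `C[C:1](C)=[N:9]CC#N`, C1 bears two methyl groups and is double-bonded to N9, which bears the cyanomethyl group. Two bonds form, C7-N9 and N4-C1, while C7-N6 drops from a triple to a double bond and N9-C1 drops to a single bond. How high does the saddle point stand above the two separated molecules, and what becomes of that height as the kind of energy changes? As a convention, energies are given in electronic energy at ωB97M-V/def2-TZVP//B3LYP-D3(BJ)/def2-SVP in the gas phase and a barrier is counted from the separated molecules, unless something else is named. On that footing the step carries a 2.5 kcal/mol barrier at ωB97M-V/def2-TZVP//B3LYP-D3(BJ)/def2-SVP in the gas phase, in electronic energy, above the separated molecules. The same saddle point, with zero-point energy included, carries a 3.5 kcal/mol barrier at ωB97M-V/def2-TZVP//B3LYP-D3(BJ)/def2-SVP in the gas phase, in electronic energy with zero-point energy, above the separated molecules. Enthalpy comes next, with a 3.1 kcal/mol barrier at ωB97M-V/def2-TZVP//B3LYP-D3(BJ)/def2-SVP in the gas phase, in enthalpy, above the separated molecules. The free energy of activation is the difference in Gibbs free energy between the saddle point and the separated reactants in their standard state, the quantity that enters the rate constant of transition state theory. The harmonic treatment yields a 17.5 kcal/mol barrier at ωB97M-V/def2-TZVP//B3LYP-D3(BJ)/def2-SVP in the gas phase, in free energy (harmonic, 1 atm), above the separated molecules. The same step appears at the lighter level as well: the barrier, counted from the separated molecules, rises by 15.0 kcal/mol when free energy (harmonic, 1 atm) takes the place of electronic energy at B3LYP-D3(BJ)/def2-SVP in the gas phase. With the low modes after Grimme, the value becomes a 17.7 kcal/mol barrier at ωB97M-V/def2-TZVP//B3LYP-D3(BJ)/def2-SVP in the gas phase, in free energy (low modes after Grimme, 1 atm), above the separated molecules. The other standard state leads to a 15.6 kcal/mol barrier at ωB97M-V/def2-TZVP//B3LYP-D3(BJ)/def2-SVP in the gas phase, in free energy (harmonic, 1 M), above the separated molecules with harmonic modes. With the low modes after Grimme, it leads to a 15.8 kcal/mol barrier at ωB97M-V/def2-TZVP//B3LYP-D3(BJ)/def2-SVP in the gas phase, in free energy (low modes after Grimme, 1 M), above the separated molecules. The path ends at `CC(=O)[C:7]1=[N:6][N:4](C)[C:1](C)(C)[N:9]1CC#N`, whose ring holds the acetyl group on C7 and the cyanomethyl group on N9. The step shows a -39.1 kcal/mol reaction energy at B3LYP-D3(BJ)/def2-SVP in the gas phase, in electronic energy, between the minima at the two ends of the path. It also shows a -45.5 kcal/mol reaction energy at ωB97M-V/def2-TZVP//B3LYP-D3(BJ)/def2-SVP in the gas phase, in electronic energy, between the minima at the two ends of the path.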